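In `FC(F)(F)[C:8]([CH2:1][CH2:3][CH:5]=[CH2:6])=[CH2:4]>>FC(F)(F)[C:8](=[CH2:1])[CH2:4][CH2:6][CH:5]=[CH2:3]`, C6-C4 forms. In the same step, C3-C1 breaks. The step drawn here, read from left to right, is a Cope rearrangement. The reactant is an open-chain diene with six carbons in its chain, linked in the order C4, C8, C1, C3, C5, C6. A double bond joins C8 and C4 at one end of this chain, a double bond joins C5 and C6 at the other, and C1 and C3 are the two methylene carbons between them. C4 and C6 are terminal methylene ends, so the bond that forms joins the two ends of the chain, and the bond that breaks lies at its middle. The inner carbon of one double bond, C8, carries the trifluoromethyl group, and the inner carbon of the other, C5, carries a hydrogen. The trifluoromethyl group is the one substituent on the chain. Four further bonds change order in the same step: C8-C4 drops to a single bond, C6-C5 drops to a single bond, C5-C3 rises to a double bond and C1-C8 rises to a double bond. At the saddle point the reacting atoms C1, C3, C4, C5, C6 and C8 form a ring of six atoms, in the shape of a boat. The product has C6-C4 as a new bond between two methylene carbons at the middle of its chain, a double bond from C8 to the methylene end C1, and a double bond from C5 to the methylene end C3. Drawn without labels, it is the same molecule as the reactant, with the trifluoromethyl group on C8. On geometries from B3LYP-D3(BJ)/def2-SVP throughout: electronic energies in the gas phase, with barriers from the reactant at its lowest located minimum. From M06-2X/def2-TZVP to ωB97M-V/def2-TZVP this step's barrier goes from 42.1 kcal/mol to 44.1 kcal/mol: by +2.0 kcal/mol. In its class, 506 steps computed alike, the same change comes to +2.2 kcal/mol in the median and to between +1.8 kcal/mol and +2.8 kcal/mol in eight of ten: this step lies inside that span. Add the class's median to a barrier at M06-2X/def2-TZVP: in eight of ten or more of these steps the sum lay within 0.6 kcal/mol of the barrier at ωB97M-V/def2-TZVP; on a next step of the class allow for as much. For this step too the sum came within the allowance: 44.3 kcal/mol, 0.2 kcal/mol from its barrier at ωB97M-V/def2-TZVP.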